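Every bond stays in place across this step, and the start and the end are drawn alike, with each ring keeping its substituents: `C(C)(c1cc(n(n1)-c1ccccc1)NC(C[S:8][c:5]1[n:7]([n:1]nn1)-[c:4]1[cH:6]ccc[c:9]1[O:3]CC)=O)(C)C`. The drawing joins a tetrazole, a five-membered ring whose only carbon is C5, through its nitrogen N7 to C4 of a benzene ring, and that bond, N7-C4, is the moving part. From S8 a chain runs through a methylene to an amide whose nitrogen bears a pyrazole carrying a tertiary butyl group and a phenyl group, while O3 ends in an ethyl group. The motion is the passage of two joined aromatic rings through one plane. Next to the axis, N1 is bare, C5 bears a sulfur substituent, C6 bears a hydrogen and C9 bears an ether oxygen. The origin of the energies and structures is the neural network potential OrbMol v2. Going through the plane brings C5 past C6 and N1 past C9.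

The forecaster saw little to gain from overlap across N7-C4, between an electron-poor ring and a crowded aryl ring, and let sterics and lone-pair repulsion set the shape. The start was pictured as strongly twisted yet short of perpendicular, with the thioether and ethoxy groups on opposite faces and some overlap retained. The forecaster judged this flat passage the kinder of the two, since sulfur met a hydrogen instead of the oxygen. Two costs remained: S8 pressing on H6, relieved by the wide exterior angles of the five-membered ring and by in-plane splaying, and the lone pair of N1 meeting those of the ethoxy oxygen, a real but not severe electrostatic repulsion. The forecaster also counted on the ethoxy chain turning away from the ring junction and the thioether chain swinging away from H6, which softened the peak. Adding both costs to the small conjugation gain, the forecaster committed to a moderate barrier.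

The calculation then followed the turn from the first geometry to the last. The angle between the two ring planes reads 2° at the saddle point, against about 70° in the form it leaves and about 65° in the form it reaches. For the twist at the start the guess, 70°, equals what was computed. The torsion C5-N7-C4-C9 is 180° in the transition structure. Two contacts mark the passage through the plane. Where C5 passes C6, S8···H6 closes to 2.28 Å at the transition state. At the saddle point, where N1 meets C9, N1···O3 is down to 2.56 Å. The bond and the angle at the axis complete the geometry. In the form it leaves N7-C4 is 1.42 Å, at the transition state 1.43 Å, in the form it reaches 1.42 Å. The angle N7-C4-C9 goes from 118° through 122° in the transition structure to 119°.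

The energies belong to these same geometries. The zero is the starting form, in gas-phase electronic energy, if nothing else is said. The step takes a climb of 8.9 kcal/mol in electronic energy to the saddle point, which corresponds to a barrier of 9.8 kcal/mol in free energy at 298 K, Grimme's treatment of low modes. The path was traced from a single initial conformer. The guess for the barrier in electronic energy, 6.5 kcal/mol, ended up 2.4 kcal/mol too low. The potential was fitted to ωB97M-V in def2-TZVPD. Counted from the start, the final form is 1.5 kcal/mol higher in electronic energy. The final form then faces a barrier of 7.4 kcal/mol in electronic energy for the way back. The free energy of the step at 298 K comes to 1.5 kcal/mol. The passage with C5 facing C9 was not computed.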